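`C/[N:8]=[N+:5](\C)[N-:4]C(=O)C(F)(F)F.C[C:2](C)=[CH2:9]`

Methyl groups sit on N8 and N5 of the nitrogen chain, a trifluoroacetyl group sits on N4, and C2 of the alkene carries two methyl groups, while C9 at the other end of its double bond is a bare methylene. The step as drawn is `C/[N:8]=[N+:5](\C)[N-:4]C(=O)C(F)(F)F.C[C:2](C)=[CH2:9]>>C[N:8]1[N:5](C)[N:4](C(=O)C(F)(F)F)[CH2:9][C:2]1(C)C`.

The step drawn here, read from left to right, is a 1,3-dipolar cycloaddition of an azimine to an alkene.

The azimine `C/[N:8]=[N+:5](\C)[N-:4]C(=O)C(F)(F)F` is an open chain of three nitrogens, N8, N5 and N4. N8 is double-bonded to N5, N5 carries the formal plus charge and N4 the formal minus charge. The carbonyl carbon of the trifluoroacetyl group is bonded directly to N4, and that carbon in turn carries the trifluoromethyl group. The alkene `[CH2:9]=[C:2](C)C` has four carbons: C2, C9 and the two methyl carbons on C2. C2 bears no hydrogen, and C9 bears two.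

The product `C[N:5]1[N:4](C(=O)C(F)(F)F)[CH2:9][C:2](C)(C)[N:8]1C` is a neutral molecule with a saturated ring of five atoms, three nitrogens and two carbons. Two bonds form. N8-C2 joins the methyl-bearing nitrogen at one end of the chain to the alkene carbon with the two methyl groups, and N4-C9 joins the acylated nitrogen at the other end to the methylene carbon. C2-C9 drops to a single bond, and N8-N5 drops to a single bond. The formal charges of the azimine are gone on the product side. C2 now has N8, C9 and two methyl carbons as its four neighbours, and C9 has N4, C2 and two hydrogens.

The comparison is of electronic energies in the gas phase; by reaction energy is meant the difference between the separate, relaxed molecules of the two sides; both levels are run on one set of geometries, from B3LYP-D3(BJ)/def2-SVP.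

This step's reaction energy is -34.1 kcal/mol at B3LYP/def2-SVP and -44.6 kcal/mol at B3LYP-D3(BJ)/def2-SVP, a shift of -10.5 kcal/mol.

Within the class, over 232 counted steps, the shift has a median of -9.4 kcal/mol, eight of ten from -10.9 kcal/mol to -7.8 kcal/mol; among those counted, this step lies inside that span.

For a further step of this class, the estimate of the reaction energy at B3LYP-D3(BJ)/def2-SVP is the value at B3LYP/def2-SVP less 9.4 kcal/mol, allowing 1.6 kcal/mol (how far that span reaches from its median); that margin is on the change of level alone.

For this step the rule yields -34.1 kcal/mol less 9.4 kcal/mol, that is -43.5 kcal/mol, against -44.6 kcal/mol at B3LYP-D3(BJ)/def2-SVP, a gap of 1.1 kcal/mol, inside the margin.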